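`CCOC(=O)/[CH:9]=[CH:5]/[CH2:8][N+:2](C)(C)[O-:6]`

An ethyl ester group sits on C9 and two methyl groups sit on N2 in the reactant of `CCOC(=O)/[CH:9]=[CH:5]/[CH2:8][N+:2](C)(C)[O-:6]>>CCOC(=O)[C@H:9]([CH:5]=[CH2:8])[O:6][N:2](C)C`. The step drawn here, read from left to right, is a [2,3]-Meisenheimer rearrangement of an allylic amine oxide. The reactant carries a formal positive charge on N2 and a formal negative charge on O6. Its chain runs from the carbonyl carbon of the ester through C9, C5 and C8 to N2, with a trans double bond between C9 and C5. C9 and C5 each bear one hydrogen, and C8 bears two. Across the step, C9-O6 forms and C8-N2 breaks. C5-C8 rises to a double bond, and C9-C5 drops to a single bond. The product has no formal charge on any atom as drawn, and O6 stands between C9 and N2. In the product, C9 carries four different groups: the ester group, a hydrogen, O6 and the vinyl group made up of C5 and C8. C9 is drawn there with one defined configuration. Every structure stays as optimised in the gas phase; a solvent model changes the energy alone; the zero of every barrier is the reactant at its lowest located minimum; the level is B3LYP-D3(BJ)/def2-SVP throughout, and the kind of energy is electronic. From a conductor-like polarizable continuum model of acetonitrile to the SMD (solvation model based on density) continuum model of acetonitrile this step's barrier goes from 12.9 kcal/mol to 11.9 kcal/mol, and the shift is -1.0 kcal/mol. Among the steps counted for the class, 89 in all, the shifts centre on a median of -1.0 kcal/mol, with eight of ten inside -1.5 kcal/mol to -0.8 kcal/mol; this step is one of the counted; it lies within that span. As for a further step of this class, the barrier in the conductor-like model of acetonitrile less 1.0 kcal/mol serves as the estimate of the one in the SMD model of acetonitrile, the margin being 0.5 kcal/mol, the span's greatest distance from the median; that margin is on the change of model alone. For the step at hand, 12.9 kcal/mol less 1.0 kcal/mol gives 11.9 kcal/mol, the very value computed in the SMD model of acetonitrile, to the tenth; the barrier in the conductor-like model of acetonitrile, left as it is, lies 1.0 kcal/mol from the value computed in the SMD model of acetonitrile. On the same geometries the more reliable ωB97M-V/def2-TZVP puts this step's gas-phase barrier 12.0 kcal/mol higher than B3LYP-D3(BJ)/def2-SVP does.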